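`N[C:6](O)([CH:9]=[CH2:3])[NH2:8]`

As drawn, C6 carries four groups: a hydroxyl group, two amino groups and a vinyl group, whose inner carbon is C9 and whose methylene end is C3. The reaction as drawn is `N[C:6](O)([CH:9]=[CH2:3])[NH2:8]>>N[C@:6]1(O)[CH2:3][C@H:9]1[NH2:8]`. The amino group with N8 ends up on C9, while the hydroxyl group and the other amino group stay on C6. The product holds a three-membered carbon ring. So C6-C3 and N8-C9 form, C6-N8 breaks, and C9-C3 drops to a single bond.

From these structures the forecaster reasoned that the groups remaining on C6 would assist the loosening of C6-N8 by supporting positive character at C6, and that the vinyl group would share that character. It expected C6-N8 to run ahead of everything else and to be largely broken at the transition state, while the new bonds would be barely begun. The forecaster expected C6-N8 to change before N8-C9. The forecaster pictured a path in two stages under a single saddle point, and it reasoned that N8-C9 and C6-C3 would form in a second, descending phase. The forecaster concluded that the transition state would be central because the cleavage would be advanced and the new bonds hardly formed. The forecaster reasoned that breaking a carbon-nitrogen single bond in this way should be costly, and it expected no thermodynamic pull from the three-membered product.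

What follows is electronic energy at B3LYP-D3(BJ)/def2-SVP in the gas phase wherever nothing else is named, with each barrier counted from the minimum at the reactant end of the path. Charges are IAO charges and bond orders are Wiberg bond orders in the IAO basis.

Where does the transition state lie? The transition state comes at 47% of the stretch of the path in which the bonds change. Attention goes to the bonds at N8 and C3: at 47% of the stretch of the path in which the bonds change the electronic energy at B3LYP-D3(BJ)/def2-SVP in the gas phase is 79.0 kcal/mol above the minimum at the reactant end of the path, with C6-C3 at 2.41 Å (bond order 0.08), N8-C9 at 1.79 Å (0.51), C6-N8 at 2.34 Å (0.20). N8-C9, which the forecaster expected to be barely begun at the transition state, is further along than that. For the climb to this saddle point, the calculation gives an 83.3 kcal/mol barrier in electronic energy above the minimum at the reactant end of the path at ωB97M-V/def2-TZVP//B3LYP-D3(BJ)/def2-SVP in the gas phase, next to a 79.0 kcal/mol barrier in electronic energy above the minimum at the reactant end of the path at B3LYP-D3(BJ)/def2-SVP in the gas phase. The blind forecast of 55.0 kcal/mol for the barrier in electronic energy above the minimum at the reactant end of the path at B3LYP-D3(BJ)/def2-SVP in the gas phase came out 24.0 kcal/mol too low. Regarding the place of the saddle point, the blind forecast that the transition state would be central holds: the three forming and breaking bonds have made 47% of their change in bond order at the transition state, on average: by that measure (under 40% early, over 60% late) it is central; where it lies on the way, in per cent of the stretch, is another measure.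

Do the bonds change together or one after the other? Along the path C6-C3 lags behind C6-N8. For the sequence at N8, the blind forecast that C6-N8 would change before N8-C9 along the path has the numbers leaning for it: at the transition state they put C6-N8 ahead, though not by enough on every measure for a firm call. The forecast that the path would run in two stages does not hold: the path has a single stage.

Past the saddle point, attention stays on C3 and C9: at 75% of the stretch of the path in which the bonds change the electronic energy at B3LYP-D3(BJ)/def2-SVP in the gas phase is 58.7 kcal/mol above the minimum at the reactant end of the path, with C6-C3 at 2.15 Å (bond order 0.58), N8-C9 at 1.46 Å (0.96), C6-N8 at 2.50 Å (0.06). The point at 75% of that stretch is not the path's end: its energy stands 44.8 kcal/mol above the minimum at the product end of the path. The step has a reaction energy of 13.9 kcal/mol in electronic energy between the minima at the two ends of the path at B3LYP-D3(BJ)/def2-SVP in the gas phase.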